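Two bonds have to form in `C/[N+:8]([CH2-:9])=[CH:3]/c1ccc(F)cc1.C[CH:4]=[CH2:6]>>C[N:8]1[CH2:9][CH2:6][C@@H:4](C)[C@@H:3]1c1ccc(F)cc1`: C3-C4 and C9-C6. Both join carbon to carbon. C3-N8 drops to a single bond, and C4-C6 drops to a single bond, while C9-N8 is drawn single on both sides. As drawn, from left to right, this step is a 1,3-dipolar cycloaddition of an azomethine ylide to an alkene. In the ylide `C/[N+:8]([CH2-:9])=[CH:3]/c1ccc(F)cc1`, N8 carries a methyl group and the formal positive charge, C9 is a methylene end with the formal negative charge, and C3 bears one hydrogen and a phenyl ring with fluorine para to it. In the alkene `C[CH:4]=[CH2:6]`, C4 bears the methyl group and C6 is the terminal methylene. The new bonds link C3 to C4 and C9 to C6, so a ring closes through N8. The drawn product `C[C@@H:4]1[CH2:6][CH2:9][N:8](C)[C@H:3]1c1ccc(F)cc1` holds a five-membered ring with one nitrogen atom. In it, C3 and C4 are neighbouring stereocentres, C3 with the fluorinated ring and C4 with the methyl group, and C6 and C9 are methylene groups. The transition state followed here is endo, with methyl as the reference group, and its reacting atoms form a ring of five atoms.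

For the bonds along the way, by bond order is meant the Wiberg bond order in the IAO basis, by charge the IAO charge. The setting, unless another is named: electronic energy, B3LYP-D3(BJ)/def2-SVP, the gas phase, with a barrier measured from the complex of the two partners. To trace the path, C3-C4 and C9-C6 are the distances to watch. In the calculation, 2% into the stretch of the path in which the bonds change, the electronic energy at B3LYP-D3(BJ)/def2-SVP in the gas phase stands at 2.7 kcal/mol above the complex of the two partners; C3-C4 is 2.79 Å long (bond order 0.07), C9-C6 is 2.77 Å long (0.08). Where does the transition state lie? The transition state lies at 34% of the stretch of the path in which the bonds change. How high is the saddle point? The calculation arrives at a barrier that comes to 6.5 kcal/mol in electronic energy above the complex of the two partners at B3LYP-D3(BJ)/def2-SVP in the gas phase. The same saddle point carries a barrier that comes to 7.8 kcal/mol in electronic energy above the complex of the two partners at ωB97M-V/def2-TZVP//B3LYP-D3(BJ)/def2-SVP in the gas phase. How far have the two forming bonds come there? At the transition state the two forming bonds stand, on average, at 27% of their change in bond order; under 40% counts as early and over 60% as late, so it is early; the per cent of the stretch measures something else, the place on the way. The path has a single stage.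

The bonds to look at here are C3-C4 and C9-C6. 73% into the stretch of the path in which the bonds change, the electronic energy at B3LYP-D3(BJ)/def2-SVP in the gas phase stands at 16.7 kcal/mol below the complex of the two partners; C3-C4 is 2.06 Å long (bond order 0.71), C9-C6 is 1.84 Å long (0.85). The path goes on beyond the point at 73% of that stretch: the energy there is still 42.8 kcal/mol above the minimum at the product end of the path. The step has a reaction energy of -59.5 kcal/mol in electronic energy between the minima at the two ends of the path at B3LYP-D3(BJ)/def2-SVP in the gas phase. With the geometries unchanged, a better level, ωB97M-V/def2-TZVP, gives this step a reaction energy of -68.2 kcal/mol.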